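Four atoms make up the ring in which the bonds change at the saddle point of this step, and you can pick them out of the reaction as drawn: `N#[C:6][NH:5]N[CH:7]=[O:9]>>N#[C:6][O:9][CH:7]1N[NH:5]1`.

A carbon-nitrogen bond forms, a carbon-oxygen bond forms, a carbon-nitrogen bond breaks and a carbon-oxygen double bond becomes a single bond: this step and the other members of its class, steps that start from one molecule, taken from two public data sets and computed anew, share this pattern of bonds. Membership goes by the changing bonds and by which of them share an atom, not by what else the molecule bears; the largest member has 9 non-hydrogen atoms.

What is the starting molecule? It is a chain of two nitrogens, N5 and an unlabelled neighbour, each bearing one hydrogen. N5 carries a cyano group, whose carbon C6 is triple-bonded to a terminal nitrogen. The unlabelled nitrogen carries a formyl group, whose carbon C7 bears one hydrogen and a double bond to O9. The unlabelled nitrogen stands between N5 and C7, so these two atoms are one atom apart as drawn.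

Which four atoms are in the ring? Taken around it at the saddle point, they are N5, C6, O9 and C7. What changes between them? N5-C7 forms, C6-O9 forms, N5-C6 breaks, and C7-O9 drops to a single bond.

What is new in the product? It has a three-membered ring of C7, N5 and the unlabelled nitrogen. C7 now bears O9 as a singly bonded substituent, and O9 bears the cyano group.

In this class one molecule passes through the saddle point; its barriers here are measured from the minimum at the reactant end of the path, at B3LYP-D3(BJ)/def2-SVP, gas phase, on that level's own geometries and harmonic frequencies. Vibrations keep half a quantum each even at absolute zero: the zero-point energy; its change on the way to the saddle point goes into the barrier. This step's barrier is 88.6 kcal/mol in electronic energy and 87.8 kcal/mol with zero-point energy: a correction of -0.8 kcal/mol. 104 steps counted for the class: a median correction of -1.8 kcal/mol, four in five between -3.2 kcal/mol and -0.8 kcal/mol; this step's correction lies at the upper end of that range. Taking 1.8 kcal/mol off the electronic barrier of each of these steps gave the one with zero-point energy to within 1.4 kcal/mol in at least four cases in five: the margin to keep. The rule's answer for this step is 86.8 kcal/mol, the calculated barrier 87.8 kcal/mol; they part by 1.0 kcal/mol: inside the margin.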